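I start with what is drawn. The reactant is `C=CN(C)C(C)=O`, with labels `CC(=O)[N:7](C)[CH:9]=[CH2:1]`. N7 carries three groups: an acetyl group, a methyl group and the vinyl group. The vinyl group is C9 joined to the terminal methylene carbon C1. In the product `CC(=O)[N@@+:7]1(C)[CH2:1][CH-:9]1` N7 is joined to C1 as well, so a ring of three atoms closes: N7, C1 and C9. N7-C1 forms. C9-C1 drops to a single bond. The drawing then puts a positive formal charge on N7 and a negative one on C9. Nothing leaves the molecule and nothing enters it.

What would one expect from that alone? The forecaster reasoned that the lone pair on the nitrogen is shared with the carbonyl and with the vinyl group, so that it should be a poor nucleophile. It reasoned that the terminal carbon would be an unwilling partner for such an attack. The forecaster thought that the product would pay for a small ring, for separated charges with nothing around to soften them, and for a weakly supported carbanion. From this it expected a strongly endothermic step with a transition state close to the product. The forecaster argued that only one bond forms and that the electron shift should go along with it, so it expected a single passage over one transition state. It expected the barrier to be very high.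

Now I walk the path. I need conventions before I go on: barriers are counted from the minimum at the reactant end of the path; unless something else is named they are given in electronic energy, in the gas phase, at B3LYP-D3(BJ)/def2-SVP. Also, bond orders are Wiberg bond orders in the IAO basis.

I watch the distance between the nitrogen and the methylene carbon. Close to the top, at 49% of the stretch of the path in which the bonds change the electronic energy at B3LYP-D3(BJ)/def2-SVP in the gas phase is 89.1 kcal/mol above the minimum at the reactant end of the path, with N7-C1 at 1.78 Å (bond order 0.54). Where is the saddle point itself? The calculation gives that the transition state lies at 51% of the stretch of the path in which the bonds change. On its position: the blind forecast that the transition state would be late holds: judged by how far the bond changes have come, the transition state is late.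

How high is the top? The calculation gives a barrier of 89.2 kcal/mol in electronic energy above the minimum at the reactant end of the path at B3LYP-D3(BJ)/def2-SVP in the gas phase. With the second functional on the same geometries it gives a barrier of 86.3 kcal/mol in electronic energy above the minimum at the reactant end of the path at ωB97M-V/def2-TZVP//B3LYP-D3(BJ)/def2-SVP in the gas phase. On the height: the blind forecast of 68.0 kcal/mol for the barrier in electronic energy above the minimum at the reactant end of the path at B3LYP-D3(BJ)/def2-SVP in the gas phase came out 21.2 kcal/mol too low.

Next I look at the ring once it is closed, at the product end of the stretch. There, at 97% of the stretch of the path in which the bonds change the electronic energy at B3LYP-D3(BJ)/def2-SVP in the gas phase is 81.8 kcal/mol above the minimum at the reactant end of the path, with N7-C1 at 1.53 Å (bond order 0.83).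

One question is left: does the path pause anywhere between these points? On its shape: the blind forecast that the path would run in one stage holds: the path has a single stage.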